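`C[C:4](Br)=[CH2:8].Fc1cc(F)cc([C:6](=[O:1])[O:3][OH:5])c1>>C[C@:4]1(Br)[CH2:8][O:5]1.Fc1cc(F)cc([C:6]([OH:1])=[O:3])c1`

`C[C:4](Br)=[CH2:8].Fc1c(F)c(F)c([C:6](=[O:1])[O:3][OH:5])c(F)c1F>>C[C@@:4]1(Br)[CH2:8][O:5]1.Fc1c(F)c(F)c([C:6]([OH:1])=[O:3])c(F)c1F`

Read from left to right, both reactions drawn here are of one class: each is an epoxidation of an alkene by a peracid (the Prilezhaev reaction).

Both the 3,5-difluorophenyl member and the pentafluorophenyl member start from the same alkene, a propene with bromine on its central carbon: C4 carries the bromine and the methyl group, and a double bond joins it to the methylene carbon C8. The partner in each is a peracid. Its carbonyl carbon C6 is double-bonded to O1 and single-bonded to O3, O3 is bonded to O5, and O5 carries H5. The bond changes are the same in both members. The oxygen O5 passes to the alkene: C8-O5 and C4-O5 form, and O5-O3 breaks. C8-C4 drops to a single bond. The hydrogen H5 passes from O5 to O1: O5-H5 breaks and H5-O1 forms. C6-O1 drops to a single bond, and O3-C6 rises to a double bond.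

The one group that is changed is the aryl ring on C6. In the 3,5-difluorophenyl member, fluorine stands on two ring carbons and hydrogen on the three others. In the pentafluorophenyl member, fluorine stands on all five ring carbons that are open to substitution. The ring is bonded directly to C6, which is next to O1 and O3, and none of its atoms belongs to a bond that forms or breaks. Each member gives an epoxide, a three-membered ring of C4, C8 and O5 with bromine and methyl on C4, and the benzoic acid of its aryl group, in which O3 is the carbonyl oxygen and O1 carries the former H5.

At 1.0 kcal/mol or less a gap counts as too close to call; each structure is the one optimised at B3LYP-D3(BJ)/def2-SVP, whatever the level of its energy; both members' barriers are counted from the separated molecules; every barrier below is an electronic energy in the gas phase.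

At B3LYP-D3(BJ)/def2-SVP one finds a barrier of 12.8 kcal/mol for the 3,5-difluorophenyl member and of 11.9 kcal/mol for the pentafluorophenyl member, a gap of 0.9 kcal/mol: too close to call.

At B3LYP-D3(BJ)/def2-TZVP, the 3,5-difluorophenyl member has a barrier of 14.1 kcal/mol and the pentafluorophenyl member one of 12.4 kcal/mol: the pentafluorophenyl member has the lower one, by 1.7 kcal/mol.

From B3LYP-D3(BJ)/def2-SVP to B3LYP-D3(BJ)/def2-TZVP the 3,5-difluorophenyl member's barrier moves by +1.3 kcal/mol and the pentafluorophenyl member's by +0.5 kcal/mol; the gap between the two, counted as the pentafluorophenyl member's barrier less the 3,5-difluorophenyl member's, changes from -0.9 kcal/mol to -1.7 kcal/mol, by 0.8 kcal/mol.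

For the 551 pairs counted in this class, which 404 reactions make up, the same change of level moves a barrier by 1.8 kcal/mol in the median and a pair's gap by 0.5 kcal/mol, sizes without sign; eight of ten gaps move by 1.0 kcal/mol or less; of the 390 pairs whose gap is called at B3LYP-D3(BJ)/def2-SVP, the order is kept at B3LYP-D3(BJ)/def2-TZVP by 355, turned round by none and too close to call for 35; the count holds this pair too.

For a further pair of this class, what the gap is at B3LYP-D3(BJ)/def2-SVP serves as the estimate at B3LYP-D3(BJ)/def2-TZVP, and 1.0 kcal/mol is what eight of ten keep within; a single barrier is another matter: its median move, 1.8 kcal/mol, is at least twice the gap's, 0.5 kcal/mol; none of these numbers says how accurate either level is.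

Worked on this pair: a move of 0.8 kcal/mol, within the 1.0 kcal/mol that eight of ten keep; the order of the two is too close to call at B3LYP-D3(BJ)/def2-SVP and called at B3LYP-D3(BJ)/def2-TZVP, with the pentafluorophenyl member the lower.

How often such an estimate holds was counted on some computed cases of the class; for further cases it may hold less often.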